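`Clc1cccc([C@H:1]2[CH2:8][C@H:3]3[CH:7]=[CH:5][C@@H:4]2[CH:11]=[CH:6]3)c1`

A phenyl ring with a chlorine in the meta position sits on C1, and C1 also carries one hydrogen. Its neighbour C8 is a plain methylene carbon with two hydrogens. The bridgehead carbons C3 and C4 carry one hydrogen each, and so do the four alkene carbons C7, C5, C11 and C6. The chlorine is bonded to a carbon of the aryl ring and to none of the labelled atoms. The step as drawn is `Clc1cccc([C@H:1]2[CH2:8][C@H:3]3[CH:7]=[CH:5][C@@H:4]2[CH:11]=[CH:6]3)c1>>Clc1cccc([CH:1]=[CH2:8])c1.[cH:3]1[cH:7][cH:5][cH:4][cH:11][cH:6]1`. The step drawn here, read from left to right, is a retro-Diels-Alder loss of an alkene from a bicyclooctadiene to an arene.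

The reactant `Clc1cccc([C@H:1]2[CH2:8][C@H:3]3[CH:7]=[CH:5][C@@H:4]2[CH:11]=[CH:6]3)c1` has eight ring carbons, arranged as three bridges of two carbons each between C3 and C4. One bridge runs through C7 and C5, which share a double bond. A second runs through C6 and C11, which also share a double bond. The third runs through C8 and C1, joined by a single bond, and it is the one that bears the aryl group. The two products are the chlorostyrene `[CH2:8]=[CH:1]c1cccc(Cl)c1` and benzene `c1ccccc1`. The carbons C1 and C8 leave as the vinyl group of the chlorostyrene, with the aryl ring still on C1 and the methylene carbon C8 as the open end. The other six ring carbons stay joined to one another and become the benzene ring.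

Two bonds break. C3-C8 breaks, at the end of the bridge that carries only hydrogens. C4-C1 breaks, at the carbon that holds the aryl group. No bond forms between atoms that were apart in the reactant; everything else is a change of bond order. C1-C8 rises to a double bond. C3-C7, C3-C6, C5-C4 and C4-C11 are single bonds in the reactant, and each gains double-bond character in the benzene ring. C7-C5 and C11-C6 are the two drawn double bonds of the reactant, and both stand in that same ring in the product. The reactant has stereocentres drawn at C1, C3 and C4; neither product has one.

Energies are electronic, at B3LYP-D3(BJ)/def2-SVP in the gas phase, counted from the minimum at the reactant end of the path; how far a bond has come means the share made of its change in Wiberg bond order between the path's two ends. This step's barrier is 23.4 kcal/mol and its reaction energy -15.8 kcal/mol. The saddle point in numbers: C3-C8 1.94 Å (bond order 0.57) and C4-C1 2.27 Å (bond order 0.38). On the mean the two breaking bonds have come 50% of their way at the saddle point; the 43 steps of its class computed alike show a median of 50%, eight of ten between 49% and 50%: this step lies at the upper edge of that span. These steps split at their median reaction energy, -10.3 kcal/mol: the more downhill half has its saddle points at a median of 49%, the other half at 50%: in this class the two halves do not part clearly; this step is of the more downhill half. Three classes computed alike, in the order of their median reaction energies, each with that median and with the median of how far the bonds have come at its saddle points: a 1,3-dipolar cycloaddition of an azomethine imine to an alkyne, 57 steps: -58.7 kcal/mol, 24%; this step's class, 43 steps: -10.3 kcal/mol, 50%; a [1,5]-sigmatropic hydrogen shift, 508 steps: -3.4 kcal/mol, 49%. On the same geometries the more reliable ωB97M-V/def2-TZVP gives this step a barrier of 31.6 kcal/mol and a reaction energy of -8.4 kcal/mol. At ωB97M-V/def2-TZVP the median reaction energy for this step's class would be about -5 kcal/mol in place of -10.3 kcal/mol.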